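An alkyl shift, and a hard one: that is what the forecaster thought on seeing the two structures. Let me lay them out for myself and go step by step.

The reactant is `[H]/N=[C:2](\[C:4](C)=[CH:1]/N)[CH:3](C)C`. The product is `C[C:4](=[C:2]=N)[CH:1](N)[CH:3](C)C`. I read off the bonds. C3 is the isopropyl carbon. In the reactant it is bonded to C2, which carries the imine nitrogen. In the product it is bonded to C1, which carries the amino group. So C3-C2 breaks and C3-C1 forms. C4 stands between C2 and C1 and bears a methyl group. C4-C1 drops to a single bond. C2-C4 rises to a double bond. The reacting atoms C3, C2, C4 and C1 make a ring of four atoms at the saddle point. One molecule in, one molecule out.

Now the forecast. The forecaster reasoned that a migrating saturated carbon could not use its orbitals well toward both termini, so it expected a costly step. It thought the two methyl groups on the migrating carbon would help to carry the character left by a partly broken bond, and it expected this to take something off the cost. It reasoned that the amino group would push density toward one terminus while the imine nitrogen would accept it at the other, so a polarised transition state should be a little cheaper than a purely homolytic one. The forecaster judged that the product would lie above the reactant. On the position, its guess was a central transition state. It expected both partial bonds to be long. It guessed the forming bond to be slightly shorter than the breaking one, because it thought the amine-bearing terminus should be the better partner.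

I turn to the geometry. The calculation gives lengths of 2.33 Å for C3-C1 and 2.04 Å for C3-C2 at the transition state. So the guess that the forming bond would be the shorter one does not hold. Next I want bond orders, and I fix what they mean: the bond orders are of Wiberg's kind, in the IAO basis and the charges are IAO charges, at B3LYP-D3(BJ)/def2-SVP on the data set's geometries. At the saddle point the calculation gives a C3-C1 bond order of 0.28 at the transition state and a C3-C2 bond order of 0.47. On how far each has come: C3-C1 has made 29% of its change in bond order, and C3-C2 has made 52% of its change in bond order. For the pair: the two forming and breaking bonds have made 40% of their change in bond order on average. The two bonds at C4 show a C2-C4 bond order of 1.57 and a C4-C1 bond order of 1.06. The charges are next: the calculation gives a charge of -0.19 e on C3, a charge of 0.18 e on C2 and a charge of 0.12 e on C1.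

Now the energies. The convention is this: barriers are counted from the reactant as the data set optimised it on its own; unless something else is named they are given in electronic energy, in the gas phase, at B3LYP-D3/TZVP. Bond orders and charges are ours, at B3LYP-D3(BJ)/def2-SVP on the geometries of the RGD1 data set; the energies are that set's own, at B3LYP-D3/TZVP; the set assigned the saddle point to this reaction with a trained classifier, and it reports no path followed from it at a DFT level. For the forward step the calculation gives a barrier in electronic energy at B3LYP-D3/TZVP in the gas phase (above the reactant as the data set optimised it on its own) that comes to 90.4 kcal/mol. Between the two sides it gives a 16.2 kcal/mol reaction energy in electronic energy at B3LYP-D3/TZVP in the gas phase (between the molecules of the two sides, each as the data set optimised it on its own). For the way back it gives a reverse barrier of 74.2 kcal/mol in electronic energy at B3LYP-D3/TZVP in the gas phase (above the product as the data set optimised it on its own).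

I go through the verdicts one at a time. On the barrier: the blind forecast of 58.0 kcal/mol for the barrier in electronic energy at B3LYP-D3/TZVP in the gas phase (above the reactant as the data set optimised it on its own) was 32.4 kcal/mol too low. On the position of the saddle point: the blind forecast that the transition state would be central holds: this is a central transition state. On the forming bond: the blind forecast of 2.18 Å for C3-C1 at the transition state was 0.15 Å too short, which counts as a hit. On the breaking bond: the forecast of 2.24 Å for C3-C2 was 0.20 Å too long.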